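`C[N:8]=[N+:1]=[N-:5].FC(F)[C:6]#[CH:4]>>C[n:8]1[n:1][n:5][c:6](C(F)F)[cH:4]1`

`C=C[N:8]=[N+:1]=[N-:5].FC(F)[C:6]#[CH:4]>>C=C[n:8]1[n:1][n:5][c:6](C(F)F)[cH:4]1`

Taken from left to right as drawn, the one reaction is a 1,3-dipolar cycloaddition of an azide to an alkyne and so is the other.

Both reactions use the same alkyne, with a difluoromethyl group on C6 and a hydrogen on C4, and both use an organic azide, a chain of the three nitrogen atoms N8, N1 and N5, with the positive formal charge on N1 and the negative one on N5. Each left-hand side therefore holds two separate molecules. Each right-hand side holds one molecule with a five-membered ring of three nitrogen and two carbon atoms. That ring runs from N8 through N1, N5, C6 and C4 back to N8. The right-hand side has two bonds that the left-hand side has not: N8-C4 and N5-C6. No atoms are disconnected in the drawing. Gone are the carbon-carbon triple bond and the two double bonds of the azide chain, and the atoms of each of these pairs stay joined as neighbours in the ring. The one changed group is the substituent on N8: a methyl group in the methyl member, a vinyl group in the vinyl member. On the left-hand side it stands on the azide end that takes a new bond, and on the right-hand side on the ring atom N8, directly on an atom whose bonds change. Its attached carbon is next to that atom in both members.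

Structures are not part of the comparison: reactants and products are the gas-phase ones in both media; one definition serves both members: right-hand side less left-hand side, taken between the separate, relaxed molecules of the two sides; only the medium changes; the reaction energies stay electronic and at B3LYP-D3(BJ)/def2-SVP; lower means further towards the negative; at 1.0 kcal/mol or less apart, two reaction energies are too close to call.

In the gas phase the methyl member shows a reaction energy of -80.1 kcal/mol, the vinyl member one of -76.4 kcal/mol; the two differ by 3.7 kcal/mol, with the methyl member the lower.

For the reaction energy in a conductor-like polarizable continuum model of acetonitrile the calculation returns -81.7 kcal/mol for the methyl member and -77.8 kcal/mol for the vinyl member; the two differ by 3.9 kcal/mol, with the methyl member the lower.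

Subtracting the methyl member's reaction energy from the vinyl member's gives the energy of a formal exchange: the vinyl member's reaction forwards, the methyl member's backwards.

The step from the gas phase to the conductor-like model of acetonitrile changes the reaction energy of the methyl member by -1.6 kcal/mol and that of the vinyl member by -1.4 kcal/mol; the difference between the two changes by 0.2 kcal/mol, from +3.7 kcal/mol to +3.9 kcal/mol.

Within the class (420 counted pairs from 327 reactions), by size, reaction energies shift by 1.2 kcal/mol in the median and differences change by 0.4 kcal/mol; eight in ten differences change by no more than 1.0 kcal/mol; a lower member is named in the gas phase in 264 pairs; in the conductor-like model of acetonitrile that member stays lower in 215, gives way in 1, and the call is too close in 48; this pair was itself counted.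

For a pair of the class that was not counted, the difference in the conductor-like model of acetonitrile can be put equal to the one in the gas phase, a rule that is off by 1.0 kcal/mol or less eight times out of ten; of the 264 ranked pairs the ranking survives in 215; single reaction energies are shifted at least twice as much, 1.2 kcal/mol against 0.4 kcal/mol in the median; the accuracy of the continuum model is not what these counts test.

For this pair the rule is off by 0.2 kcal/mol, a miss within the 1.0 kcal/mol that covers eight pairs in ten; the methyl member stays the lower member, in the gas phase and in the conductor-like model of acetonitrile.

How often such an estimate holds was counted on some computed cases of the class; for further cases it may hold less often.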